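`C[N-:7][N+:9]#[C:5]C(F)(F)F.C[C:3](C)=[CH2:2]>>C[N:7]1[N:9]=[C:5](C(F)(F)F)[C:3](C)(C)[CH2:2]1`

`C[N-:7][N+:9]#[C:5]C(F)(F)F.C[C:3]([N+](=O)[O-])=[CH2:2]>>C[N:7]1[N:9]=[C:5](C(F)(F)F)[C@:3](C)([N+](=O)[O-])[CH2:2]1`

One class holds both reactions shown: taken from left to right as drawn, either one is a 1,3-dipolar cycloaddition of a nitrile imine to an alkene.

The methyl member and the nitro member start from one and the same nitrile imine: N7 carries a methyl group and a formal negative charge, N9 carries a formal positive charge and is triply bonded to C5, and C5 bears the trifluoromethyl group. Beside this molecule on the left-hand side stands an alkene whose double bond joins the methylene carbon C2 to the substituted carbon C3. The right-hand side of each member holds one molecule, a ring of five atoms in the order N7, N9, C5, C3, C2, and the formal charges on N7 and N9 are gone. Two bonds are new on the right-hand side: C5-C3 and N7-C2 form. C3-C2 drops to a single bond, and C5-N9, triple on the left, stands as a double bond on the right. The one changed group sits on C3, an atom whose bonds change: C3 bears two methyl groups in the methyl member, and one methyl group and one nitro group in the nitro member. On the left, that group is attached to an alkene carbon; on the right, to the ring carbon between C5 and C2.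

The four numbers rest on the structures optimised in the gas phase; the reaction energies compared are electronic ones, from the single level B3LYP-D3(BJ)/def2-SVP; a difference of 1.0 kcal/mol or less is too close to call; above that, the lower reaction energy is the more negative or less positive one; either member's reaction energy is a difference between the separate, relaxed molecules of the two sides: right-hand side less left-hand side. In the gas phase the reaction energy of the methyl member is -69.1 kcal/mol and that of the nitro member -67.9 kcal/mol; the difference comes to 1.2 kcal/mol, and the lower value belongs to the methyl member. In a conductor-like polarizable continuum model of toluene the methyl member shows a reaction energy of -68.8 kcal/mol, the nitro member one of -67.4 kcal/mol: the methyl member is lower in reaction energy by 1.4 kcal/mol. The nitro member's reaction energy less the methyl member's equals the energy of an exchange on paper, in which the nitro member's reaction runs forwards and the methyl member's backwards. Between the gas phase and the conductor-like model of toluene the shifts in reaction energy are +0.3 kcal/mol for the methyl member, +0.5 kcal/mol for the nitro member; that takes the difference from +1.2 kcal/mol to +1.4 kcal/mol: a change of 0.2 kcal/mol. For 149 pairs from 178 reactions of the class, a reaction energy shifts by 0.7 kcal/mol in the median, a difference by 0.4 kcal/mol (sizes only); eight in ten differences change by 0.6 kcal/mol at most; a lower member can be named in the gas phase in 101 pairs: in the conductor-like model of toluene the same member is lower in 92, the other in none, and the call is too close in 9; that count includes this pair. For one more pair from the class, take the difference as it stands in the gas phase and use that value in the conductor-like model of toluene: eight pairs out of ten stay within 0.6 kcal/mol; the lower member stays the lower in 92 of 101 pairs that can be ranked; the 0.4 kcal/mol of a difference compares with 0.7 kcal/mol for a reaction energy on its own: larger, though not double; the counts compare one setting with the other and give no verdict on the continuum model. Held against that rule, this pair's difference changes by 0.2 kcal/mol, within the rule's 0.6 kcal/mol; the methyl member stays the lower member, in the gas phase and in the conductor-like model of toluene.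

How often such an estimate holds was counted on some computed cases of the class; for further cases it may hold less often.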